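`CC[C:9]1=[CH:4][C:8](=O)[C@H:7]1[Si](C)(C)C>>CC/[C:9]([CH:4]=[C:8]=O)=[CH:7]/[Si](C)(C)C`

`COC[C:9]1=[CH:4][C:8](=O)[C@H:7]1[Si](C)(C)C>>COC/[C:9]([CH:4]=[C:8]=O)=[CH:7]/[Si](C)(C)C`

Each of the two reactions drawn here, read from left to right, is an electrocyclic ring opening of a cyclobutenone to a vinylketene.

The two structures differ at one position: C9 carries an ethyl group in the ethyl member and a methoxymethyl group in the methoxymethyl member. Each group is joined to C9 through a methylene carbon, which bears a methyl group in the ethyl member and a methoxy group in the methoxymethyl member. Each reactant holds a four-membered ring of C9, C4, C8 and C7. C9 and C4 share the ring double bond, C8 is the carbonyl carbon, and C7 is a stereocentre bearing a hydrogen and a trimethylsilyl group. In both reactions one bond breaks, the ring bond C8-C7, and no atoms that were apart become bonded. C9-C7 rises to a double bond, C8-C4 rises to a double bond, and C4-C9 drops to a single bond. The varied group stands on C9, which keeps both of its neighbours, C4 and C7; C7 is one end of the breaking bond, and C9 is directly bonded to that end. Each product is an open chain. In it, C7 carries the trimethylsilyl group and is double-bonded to C9, and C4 links C9 to the ketene carbon C8, which keeps its oxygen.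

The kind of energy and the level stay the same throughout: electronic energy, at B3LYP-D3(BJ)/def2-SVP; the energies in both media rest on the geometries optimised in the gas phase; the zero of both barriers is the reactant at its lowest located minimum; at 1.0 kcal/mol or less a gap counts as too close to call.

In the gas phase the barrier is 22.5 kcal/mol for the ethyl member and 21.7 kcal/mol for the methoxymethyl member; with 0.8 kcal/mol between the two, the barriers are too close to call.

In a conductor-like polarizable continuum model of toluene, the ethyl member has a barrier of 23.6 kcal/mol and the methoxymethyl member one of 22.2 kcal/mol; the methoxymethyl member's is the lower by 1.4 kcal/mol.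

Set against the gas phase, the conductor-like model of toluene moves the ethyl member's barrier by +1.1 kcal/mol and the methoxymethyl member's by +0.5 kcal/mol; the methoxymethyl member's barrier less the ethyl member's makes a gap of -0.8 kcal/mol before the change and of -1.4 kcal/mol after, a move of 0.6 kcal/mol.

Over 350 counted pairs, made of 307 reactions of this class, a gap moves by 0.2 kcal/mol in the median where a barrier moves by 0.8 kcal/mol (sizes alone), and by 0.4 kcal/mol or less in eight pairs of ten; the order that is called in the gas phase, in 237 pairs, stands in the conductor-like model of toluene in 224, is turned round in none and is too close to call in 13; the count holds this pair too.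

Should a further pair of this class come up, what the gap is in the gas phase serves as the estimate in the conductor-like model of toluene, and 0.4 kcal/mol is what eight of ten keep within; against a gap's 0.2 kcal/mol, a barrier's own median move is 0.8 kcal/mol: twice as much or more; how true the continuum model is lies outside these numbers.

This pair's own move of the gap, 0.6 kcal/mol, lies beyond the 0.4 kcal/mol of eight in ten; in the gas phase the two are too close to call; in the conductor-like model of toluene the methoxymethyl member has the lower barrier.

How often such an estimate holds was counted on some computed cases of the class; for further cases it may hold less often.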